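In `C[N+:4](=[CH2:8])[CH2-:6].c1ccc([C:5]#[CH:9])nc1>>C[N:4]1[CH2:8][CH:9]=[C:5](c2ccccn2)[CH2:6]1`, a methyl group sits on N4, and N4 stands between two methylene carbons, C8 and C6; on the other partner, a pyridine ring sits on C5, joined through the ring carbon next to the ring nitrogen, while C9 carries one hydrogen. As drawn, from left to right, this step is a 1,3-dipolar cycloaddition of an azomethine ylide to an alkyne.

The ylide `[CH2:8]=[N+:4]([CH2-:6])C` is drawn with a double bond C8-N4, a formal positive charge on N4 and a formal negative charge on C6. The alkyne `[CH:9]#[C:5]c1ccccn1` has its triple bond between C5 and C9. The product `C[N:4]1[CH2:8][CH:9]=[C:5](c2ccccn2)[CH2:6]1` is a neutral ring of five atoms, running N4, C8, C9, C5, C6 and back to N4. Two bonds are new on the product side: C8-C9 forms, joining a methylene carbon of the ylide to the hydrogen-bearing alkyne carbon, and C6-C5 forms, joining the other methylene carbon to the carbon that bears the pyridine ring. C8-N4 drops to a single bond. C9-C5, triple on the left, is drawn double in the ring. No bond between the labelled atoms is gone altogether from the drawing, and the product side is drawn with no formal charges.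

The comparison is of electronic energies in the gas phase; each reaction energy is taken between the separate, relaxed molecules of the two sides; one set of geometries, optimised at B3LYP-D3(BJ)/def2-SVP, serves both levels. The reaction energy of this step is -86.4 kcal/mol at M06-2X/def2-TZVP, -90.7 kcal/mol at ωB97M-V/def2-TZVP; the shift is -4.3 kcal/mol. Over 482 counted steps of this class, the shift has a median of -5.5 kcal/mol, eight of ten from -6.7 kcal/mol to -4.3 kcal/mol; this step is among those counted and lies at the upper end of that span. With a further step of this class in hand, take 5.5 kcal/mol off the value at M06-2X/def2-TZVP, and the result estimates its reaction energy at ωB97M-V/def2-TZVP, allowing 1.2 kcal/mol, as far as that span reaches from the median; the margin tells how well the one level can stand in for the other in this class, not how accurate either is. On this step: -86.4 kcal/mol less 5.5 kcal/mol gives -91.9 kcal/mol; the calculation at ωB97M-V/def2-TZVP has -90.7 kcal/mol, a gap of 1.2 kcal/mol, inside the margin.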